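Which bonds have to be made and broken in `C[C@@:7]1(c2ncco2)[CH2:5][C:9](=O)[O:3]1>>C[C:7](c1ncco1)=[O:3].O=[C:9]=[CH2:5]`? As drawn, from left to right, this step is a [2+2] cycloreversion of a beta-lactone to a ketene and a carbonyl compound. Two bonds break: C5-C7 and O3-C9. Two others stay in place, and each rises to a double bond: C5-C9 and C7-O3. No bond forms between atoms that were apart.

Where do these four bonds stand? Look at the molecule on the left. It holds a four-membered ring of O3, C9, C5 and C7, and its four ring bonds are the four just named, so every bond of that ring takes part. The two that break share no atom.

What does each ring atom carry? C7 is the one stereocentre of the reactant, and besides O3 and C5 it bears a methyl group and an oxazole ring. That oxazole is a five-membered ring with one nitrogen and one oxygen, joined to C7 through the carbon between those two atoms. C5 is a methylene carbon with two hydrogens, linking C7 to C9. C9 bears two oxygens: O3 in the ring and a carbonyl oxygen outside it.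

And what is new on the right? C7 now stands in no ring and is no stereocentre: O3 is its carbonyl oxygen, in a ketone that bears the methyl group and the oxazole ring. C9 now has two double bonds, one to C5 and one to its carbonyl oxygen, and C5 with its two hydrogens is the terminal carbon of the ketene.

In this class one molecule passes through the saddle point; level, geometries and harmonic frequencies: B3LYP-D3(BJ)/def2-SVP; an ideal gas, 298.15 K, 1 atm; barriers count from the reactant at its lowest located minimum. From electronic to Gibbs free energy a barrier adds three changes: zero-point energy, thermal enthalpy, and entropy times minus the temperature. This reaction's barrier: 48.7 kcal/mol in electronic energy, 45.4 kcal/mol in free energy; the correction is -3.3 kcal/mol. The entropy term alone comes to -0.7 kcal/mol: a single molecule keeps its translation and nearly all its rotation on the way to the saddle point. 166 reactions counted for the class: a median correction of -3.4 kcal/mol, four in five between -4.2 kcal/mol and -2.7 kcal/mol; here it lies inside that range. What to try on a further reaction of the class: take off 3.4 kcal/mol, allow a margin of 0.8 kcal/mol; at least four cases in five stayed inside that. 48.7 kcal/mol less 3.4 kcal/mol leaves 45.3 kcal/mol; computed: 45.4 kcal/mol; the gap, 0.1 kcal/mol, lies inside the margin.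

How often such an estimate holds was counted on some computed cases of the class; for further cases it may hold less often.

B3LYP-D3(BJ)/def2-SVP puts this step's electronic barrier too low: on the same geometries ωB97M-V/def2-TZVP gives 56.9 kcal/mol.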